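`C=C[C:7]#[N+:9][O-:2].O=C1C=CC(=O)[CH:4]=[C:1]1Br`

I begin with the ring of atoms where the bonds change. Five atoms make it: C7, N9, O2, C4 and C1. Three of them come from `C=C[C:7]#[N+:9][O-:2]`, a chain running C7, N9, O2. C7 carries a vinyl group. N9 carries a formal plus charge and O2 a formal minus charge. The other two atoms come from `O=C1C=CC(=O)[C:1](Br)=[CH:4]1`. That molecule is a six-membered ring with two carbonyl groups. C4 and C1 are joined by a double bond in that ring. C1 carries the bromine and C4 a hydrogen.

Now I write the whole step down: `C=C[C:7]#[N+:9][O-:2].O=C1C=CC(=O)[CH:4]=[C:1]1Br>>C=C[C:7]1=[N:9][O:2][C@@H:4]2C(=O)C=CC(=O)[C@:1]12Br`.

As drawn, from left to right, this step is a 1,3-dipolar cycloaddition of a nitrile oxide to an alkene.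

I read the changes off the drawing. Two bonds form, C7-C1 and O2-C4. So the carbon end of the chain goes to the bromine carbon, and the oxygen end goes to the carbon with the hydrogen. C7-N9 drops to a double bond. C1-C4 drops to a single bond. The product has a new five-membered ring, fused to the old ring at C1 and C4. In the product C1 has four neighbours: bromine, C7, C4 and a carbonyl carbon. The vinyl group and the other carbon-carbon double bond of the old ring stay as drawn.

What is open? Where on the path does the transition state lie? How high is the barrier? Does the path run in one stage or in several? At what point is each new bond half changed? I take these one at a time.

I need a yardstick for the numbers. Barriers are counted from the complex of the two partners; unless something else is named they are given in electronic energy, in the gas phase, at B3LYP-D3(BJ)/def2-SVP. I need one for the bonds too: the bond orders are of Wiberg's kind, in the IAO basis.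

I walk the path from the reactant end. What I watch are the two gaps that must close, C7 to C1 and O2 to C4. In the calculation, 3% into the stretch of the path in which the bonds change, the electronic energy at B3LYP-D3(BJ)/def2-SVP in the gas phase stands at 8.1 kcal/mol above the complex of the two partners; C7-C1 is 2.58 Å long (bond order 0.05), O2-C4 is 2.50 Å long (0.06).

Next I look for the top of the climb. The transition state lies at 40% of the stretch of the path in which the bonds change. Judged by how far the bond changes have come, the transition state is early.

How high is that top? The calculation gives a barrier in electronic energy above the complex of the two partners at B3LYP-D3(BJ)/def2-SVP in the gas phase that comes to 17.0 kcal/mol. Right beside it stands a barrier in electronic energy above the complex of the two partners at ωB97M-V/def2-TZVP//B3LYP-D3(BJ)/def2-SVP in the gas phase that comes to 18.8 kcal/mol.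

I step past the saddle point and look again at the same two gaps. 49% into the stretch of the path in which the bonds change, the electronic energy at B3LYP-D3(BJ)/def2-SVP in the gas phase stands at 15.6 kcal/mol above the complex of the two partners; C7-C1 is 2.02 Å long (bond order 0.49), O2-C4 is 2.09 Å long (0.39).

At 49% of that stretch the path is not yet at its end: the energy there lies 36.3 kcal/mol above the minimum at the product end of the path. The step as a whole comes with a reaction energy of -20.7 kcal/mol in electronic energy between the minima at the two ends of the path at B3LYP-D3(BJ)/def2-SVP in the gas phase.

How many stages does the path run in? The path runs in one stage.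

That leaves the two new bonds, each on its own. At what point is each one half changed? C7-C1 is half changed at 50% of the stretch of the path in which the bonds change; O2-C4 is half changed at 57% of that stretch. For steps of this kind the more reliable ωB97M-V/def2-TZVP puts the reaction energy about 10 kcal/mol lower than B3LYP-D3(BJ)/def2-SVP does, which would make it about -31 kcal/mol for this step.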